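In `CC[N+:8](=[CH2:5])[O-:3].Fc1ccccc1[C:1]#[CH:2]>>CC[N:8]1[CH2:5][CH:2]=[C:1](c2ccccc2F)[O:3]1`, C5 carries two hydrogens and a double bond to N8. N8 also carries an ethyl group and O3, and it has the formal positive charge, while O3 has the negative one. C2 is the terminal alkyne carbon with its one hydrogen. C1 is the internal alkyne carbon and carries the ortho-fluorophenyl ring.

Which bonds change? C5-C2 forms, O3-C1 forms, and a ring of five atoms closes in the product. C5-N8 drops to a single bond and C2-C1 drops to a double bond.

As drawn, from left to right, this step is a 1,3-dipolar cycloaddition of a nitrone to an alkyne.

What height of barrier would one expect from these structures? The forecaster pictured an open, reactive carbon end on the nitrone. The forecaster judged the alkyne to be a roughly neutral partner. It reasoned that the linear carbons must bend as the ring is made.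

And how much energy should the step set free? The forecaster reasoned that two pi bonds are traded for two sigma bonds. It reasoned that the dipole also loses its charge separation. It expected the new double bond to be conjugated with the aryl ring. It expected an alkyne to release more energy than an alkene would.

How high is the barrier in the calculation? The level is ωB97M-V/def2-TZVP//B3LYP-D3(BJ)/def2-SVP in the gas phase, the energies are given in electronic energy and a barrier is counted from the separated molecules, unless something else is named. The calculation finds a barrier that comes to 12.6 kcal/mol above the separated molecules, in electronic energy at ωB97M-V/def2-TZVP//B3LYP-D3(BJ)/def2-SVP in the gas phase. The blind forecast of 17.0 kcal/mol for the barrier in electronic energy above the separated molecules at ωB97M-V/def2-TZVP//B3LYP-D3(BJ)/def2-SVP in the gas phase turned out 4.4 kcal/mol too high.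

What happens to that number when the kind of energy changes? Zero-point energy is the vibrational energy that a molecule keeps even in its lowest state. With this term included, the step shows a barrier that comes to 13.4 kcal/mol above the separated molecules, in electronic energy with zero-point energy at ωB97M-V/def2-TZVP//B3LYP-D3(BJ)/def2-SVP in the gas phase. Enthalpy brings a barrier that comes to 13.1 kcal/mol above the separated molecules, in enthalpy at ωB97M-V/def2-TZVP//B3LYP-D3(BJ)/def2-SVP in the gas phase. Free energy brings a barrier that comes to 25.7 kcal/mol above the separated molecules, in free energy (harmonic, 1 atm) at ωB97M-V/def2-TZVP//B3LYP-D3(BJ)/def2-SVP in the gas phase. The treatment of the low modes gives a barrier that comes to 26.8 kcal/mol above the separated molecules, in free energy (low modes after Grimme, 1 atm) at ωB97M-V/def2-TZVP//B3LYP-D3(BJ)/def2-SVP in the gas phase. Turning to the standard state, the harmonic route arrives at a barrier that comes to 23.8 kcal/mol above the separated molecules, in free energy (harmonic, 1 M) at ωB97M-V/def2-TZVP//B3LYP-D3(BJ)/def2-SVP in the gas phase. The route with the low-mode treatment arrives at a barrier that comes to 24.9 kcal/mol above the separated molecules, in free energy (low modes after Grimme, 1 M) at ωB97M-V/def2-TZVP//B3LYP-D3(BJ)/def2-SVP in the gas phase.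

What do other levels make of the same structures? With the saddle point and the minima on both sides kept as optimised at B3LYP-D3(BJ)/def2-SVP, the barrier in electronic energy above the separated molecules in the gas phase comes to 6.1 kcal/mol at B3LYP-D3(BJ)/def2-SVP, 12.7 kcal/mol at B3LYP/6-31G(d), 11.0 kcal/mol at B3LYP-D3(BJ)/def2-TZVP, 9.1 kcal/mol at PBE0-D3(BJ)/def2-TZVP and 12.6 kcal/mol at ωB97M-V/def2-TZVP. Level by level, set against B3LYP-D3(BJ)/def2-SVP, B3LYP/6-31G(d)//B3LYP-D3(BJ)/def2-SVP raises the barrier, counted from the separated molecules, by 6.6 kcal/mol; both barriers are in electronic energy in the gas phase. In the same way, set against B3LYP-D3(BJ)/def2-SVP, B3LYP-D3(BJ)/def2-TZVP//B3LYP-D3(BJ)/def2-SVP raises the barrier, counted from the separated molecules, by 4.9 kcal/mol; both barriers are in electronic energy in the gas phase. Likewise, set against B3LYP-D3(BJ)/def2-SVP, PBE0-D3(BJ)/def2-TZVP//B3LYP-D3(BJ)/def2-SVP raises the barrier, counted from the separated molecules, by 3.0 kcal/mol; both barriers are in electronic energy in the gas phase.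

What does a continuum medium do to the barrier? To begin, the barrier, counted from the separated molecules, rises by 3.0 kcal/mol on the way from the gas phase into a conductor-like polarizable continuum model of acetonitrile, at B3LYP-D3(BJ)/def2-SVP, in electronic energy. Next, the barrier, counted from the separated molecules, rises by 2.0 kcal/mol on the way from the gas phase into the SMD (solvation model based on density) continuum model of acetonitrile, at B3LYP-D3(BJ)/def2-SVP, in electronic energy. Then the barrier, counted from the separated molecules, rises by 1.6 kcal/mol on the way from the gas phase into a conductor-like polarizable continuum model of toluene, at B3LYP-D3(BJ)/def2-SVP, in electronic energy. Finally, the barrier, counted from the separated molecules, rises by 1.4 kcal/mol on the way from the gas phase into the SMD (solvation model based on density) continuum model of toluene, at B3LYP-D3(BJ)/def2-SVP, in electronic energy.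

Where does the step lead? The geometry's own level has a reaction energy of -44.0 kcal/mol between the minima at the two ends of the path, in electronic energy at B3LYP-D3(BJ)/def2-SVP in the gas phase. The path closes with a reaction energy of -46.1 kcal/mol between the minima at the two ends of the path, in electronic energy at ωB97M-V/def2-TZVP//B3LYP-D3(BJ)/def2-SVP in the gas phase. The two sides show a reaction energy of -51.5 kcal/mol between the separate, relaxed molecules of the two sides, in electronic energy at ωB97M-V/def2-TZVP//B3LYP-D3(BJ)/def2-SVP in the gas phase. The blind forecast of -42.0 kcal/mol for the reaction energy in electronic energy between the separate, relaxed molecules of the two sides at ωB97M-V/def2-TZVP//B3LYP-D3(BJ)/def2-SVP in the gas phase turned out 9.5 kcal/mol too high.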